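The bonds to be made and broken all stand in the labelled drawing, where each reacting heavy atom carries its number: `[CH3:6][OH:1].C[C:2](C)=[N:9]c1cccc(Cl)c1>>[CH2:6]=[O:1].C[CH:2](C)[NH:9]c1cccc(Cl)c1`. As drawn, from left to right, this step is an uncatalysed transfer of two hydrogens from an alcohol to an imine.

The alcohol is methanol, `[CH3:6][OH:1]`. Its carbon, C6, bears three hydrogens and the hydroxyl oxygen O1, and O1 bears one hydrogen. Two of these hydrogens are named after the atoms they start on: H6 on C6 and H1 on O1. The two unnamed hydrogens on C6 stay where they are.

The imine is `C[C:2](C)=[N:9]c1cccc(Cl)c1`. Its carbon, C2, bears two methyl groups and is double-bonded to N9. N9 bears a six-membered benzene ring, and a chlorine stands on that ring, meta to the ring carbon that holds N9. As drawn, neither C2 nor N9 bears a hydrogen. The methyl groups, the ring and the chlorine carry no labels, and none of their bonds is on the list of bonds that change.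

On the alcohol side, H6-C6 breaks and O1-H1 breaks. On the imine side, H6-C2 forms and H1-N9 forms. H6 thus ends on carbon, having started on carbon, and H1 moves from oxygen to nitrogen. With its hydrogens gone, C6-O1 rises to a double bond. C2-N9 drops to a single bond. That makes two bonds formed and two broken, with each of the two heavy-atom bonds changing its order, all in the same step.

The products are formaldehyde, `C=O`, and the secondary amine `C[CH:2](C)[NH:9]c1cccc(Cl)c1`, in which C2 now bears one hydrogen beside its two methyl groups and N9 bears one hydrogen beside the benzene ring.

Both barriers count from the separated molecules, at B3LYP-D3(BJ)/def2-SVP in the gas phase, with geometries and harmonic frequencies of that level; in this class two molecules meet at the saddle point. Zero-point energy is what a molecule's vibrations keep at absolute zero; a barrier takes in its change from starting point to saddle point. This reaction's barrier: 19.2 kcal/mol in electronic energy, 18.5 kcal/mol with zero-point energy; the correction is -0.7 kcal/mol. Over 76 counted reactions of the class: a median of -1.3 kcal/mol, -2.0 kcal/mol to -0.7 kcal/mol for four in five. Taking 1.3 kcal/mol off the electronic barrier of each of these reactions gave the one with zero-point energy to within 0.7 kcal/mol in at least four cases in five: the margin to keep. What the median correction gives here, 17.9 kcal/mol, misses the computed 18.5 kcal/mol by 0.6 kcal/mol: inside the margin. B3LYP-D3(BJ)/def2-SVP puts this step's electronic barrier too low: on the same geometries ωB97M-V/def2-TZVP gives 30.8 kcal/mol.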